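`[H]/N=[C:7](/C)[NH2:6].N/[CH:3]=[CH:1]\N`

Reading the drawing for my notes: each of the carbons C1, C3 and C7 carries an amino group in `[H]/N=[C:7](/C)[NH2:6].N/[CH:3]=[CH:1]\N>>[H]/N=[C:7](/C)[C@@H:3](N)[CH:1](N)[NH2:6]`. The class of this step gathers steps that start from two molecules, drawn from a public data set and recomputed at one level, in each of which, as here, a carbon-carbon bond forms, a carbon-nitrogen bond forms, a carbon-nitrogen bond breaks and a carbon-carbon double bond becomes a single bond. The sorting looks at the changing bonds and at which of them share an atom, at nothing beyond in the molecules; the members hold up to 10 non-hydrogen atoms.

One molecule, `[H]/N=[C:7](/C)[NH2:6]`, has C7 bearing a methyl group, an imine nitrogen with its hydrogen, and the amino nitrogen N6, which is the nitrogen that reacts here. The other, `N/[CH:3]=[CH:1]\N`, is two carbons, C1 and C3, joined by a double bond, each with one amino group and one hydrogen.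

Now the changes, bond by bond. C7-N6 breaks. N6-C1 forms, which carries the amino group N6 from C7 over to C1. C7-C3 forms, and C1-C3 drops to a single bond. At the saddle point the reacting atoms C7, C3, C1 and N6 form a ring.

New in `[H]/N=[C:7](/C)[C@@H:3](N)[CH:1](N)[NH2:6]` is a carbon chain running from C7 through C3 to C1: C3 now bears its amino group and a hydrogen between those two carbons, and C1 now bears two amino groups, N6 being one of them, plus a hydrogen.

The two barriers told here count from the separated molecules; in this class two molecules meet at the saddle point; all at B3LYP-D3(BJ)/def2-SVP in the gas phase, the geometries and harmonic frequencies too. Zero-point energy is what a molecule's vibrations keep at absolute zero; a barrier takes in its change from starting point to saddle point. This step's barrier goes from 43.5 kcal/mol in electronic energy to 45.1 kcal/mol with zero-point energy: by +1.6 kcal/mol. 210 of this class's steps give a median correction of +1.1 kcal/mol; their middle four fifths span +0.3 kcal/mol to +1.9 kcal/mol; the step told here lies inside that range. With 1.1 kcal/mol added, the electronic barrier met the barrier with zero-point energy within 0.8 kcal/mol in at least four of five counted steps; the same serves for a further step of the class. Checked on this step itself: 44.6 kcal/mol from the rule, 45.1 kcal/mol from the calculation, a distance of 0.5 kcal/mol, inside the margin.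

How often such an estimate holds was counted on some computed cases of the class; for further cases it may hold less often.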